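Here is the step for today: `CO[C:7](=O)[C@@:2]1(C)[CH:5]=[CH:3][CH:9]=[C:4]1CC#N>>CO[C:7](=O)[C@@H:5]1[C:2](C)=[C:4](CC#N)[CH:9]=[CH:3]1`. Start with the two bonds that have to be made and broken: C7-C5 forms and C7-C2 breaks. What is C7? It is the carbon of the ester group, the one carrying the methoxy oxygen and the carbonyl oxygen. And what are C2 and C5? Both are carbons of the five-membered ring, and they are direct neighbours there. So you can read the step as a shift of the whole ester group by one ring position, from C2 onto C5.

Now look at what C2 holds on the left. It carries the methyl group and the ester group, and it has four single bonds. The other four ring carbons share two double bonds as drawn, C5 to C3 and C9 to C4. What becomes of those double bonds once the ester group has moved? Read the right-hand side. C5-C3 drops to a single bond. C9-C4 drops to a single bond. C2-C4 rises to a double bond, and C3-C9 rises to a double bond. So the ring still holds two double bonds, and the carbon with four single bonds is now C5, which carries the ester group and its hydrogen.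

The methyl group stays on C2, and the cyanomethyl arm stays on C4 with its cyano group untouched. The drawn stereocentre stands at C2 on the left and at C5 on the right. All of these changes belong to the same step, with one saddle point between the two structures. How high is the barrier at that saddle point?

No structure was relaxed in a solvent: each number there rests on single points at the gas-phase geometries and is set against the gas phase; energies are electronic, at B3LYP-D3(BJ)/def2-SVP, the barrier counted from the minimum at the reactant end of the path; 0.5 kcal/mol or less counts as about the same. The calculation finds a barrier of 28.8 kcal/mol in the gas phase for this shift of the ester group. The conductor-like model lowers the barrier by 0.6 kcal/mol in acetonitrile and lowers it by 0.3 kcal/mol in toluene: the second counts as about the same as in the gas phase. SMD lowers the barrier by 0.7 kcal/mol in acetonitrile and lowers it by 0.5 kcal/mol in toluene: the second counts as about the same as in the gas phase. For each solvent the two continuum models, the conductor-like one and SMD, give barriers within 0.5 kcal/mol of each other. By charge is meant the IAO charge. The labelled atoms are the ester carbon C7 and the five ring carbons C2, C3, C4, C5 and C9, and at them C7-C5 forms, C7-C2 breaks, C2-C4 rises to a double bond, C3-C9 rises to a double bond, C5-C3 drops to a single bond and C9-C4 drops to a single bond. Signs aside, the labelled atoms bear about as much charge at the transition state as at the reactant end of the path. Take 100 steps computed alike whose labelled atoms bear about as much charge, signs aside, at the transition state: acetonitrile in the conductor-like model lowers the barrier in 46 of them, leaves it about the same in 36 and raises it in 18; this step is among the 46 with the lower barrier; in SMD acetonitrile lowers this step's barrier.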